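A: On seeing `n1c(C)c(OC[C@@H]2C[N:4](CCCO2)Cc2ccc(cc2)Cl)ccc1.CNC([CH2:5][Cl:7])=O>>CNC(=O)[CH2:5][N@+:4]1(Cc2ccc(Cl)cc2)CCCO[C@H](COc2cccnc2C)C1.[Cl-:7]`, the forecaster thought of charge: two neutral partners should become a quaternary ammonium cation and a chloride anion.

B: What class of step is that?

A: The drawing shows a displacement of halide from an alkyl halide by a tertiary amine.

B: What do the drawn structures fix?

A: The ring of the substrate has seven atoms, among them one nitrogen and one oxygen. N4 carries three carbon substituents in the reactant and four in the product, where it bears the formal positive charge. N4-C5 forms and C5-Cl7 breaks.

B: What did the forecaster make of the height of the climb?

A: The forecaster reasoned that nothing around the partners would shelter the growing separation of charge. The forecaster argued that several features should still ease the step. The amide carbonyl next to C5 should help the reacting centre through its empty orbital. The amide hydrogen might help hold the departing chloride. The large substrate, with its pyridine ring and chlorobenzyl group, should support the developing dipole. The alkylated amine should also be a good nucleophile.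

B: Anything pushing the other way?

A: The forecaster thought the three carbon substituents on N4 would resist close approach. That should keep N4-C5 longer than for a small amine.

B: What did it commit to?

A: The forecaster concluded with one figure for the barrier and one length for each changing bond. It expected C5-Cl7 to be stretched substantially beyond its normal length. It expected N4-C5 to be somewhat longer than the finished bond.

B: Then the calculation.

A: The neural network potential OrbMol v2 provided the coordinates and energies. Barriers count from the complex of both partners, as gas-phase free energy (Grimme's treatment of low modes, 1 atm and 298 K), save where noted.

B: How high is the climb?

A: The computed step has a barrier of 35.0 kcal/mol. The blind guess of 24.0 kcal/mol for the barrier lies 11.0 kcal/mol under the calculated value. A single starting conformer lies behind the barrier.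

B: And the look of the saddle point?

A: Charges and Wiberg bond orders come from GFN2-xTB. The computed structure shows an angle N4-C5-Cl7 of 170° at the saddle. Its two changing bonds carry an N4-C5 bond order of 0.40 in the transition structure and a C5-Cl7 bond order of 0.44.

B: Where does the charge go?

A: The substrate has given up charge at the transition state, and the chloroacetamide has taken up charge at the saddle point.

B: Now the bond that breaks.

A: The calculation shows C5-Cl7 of length 1.79 Å at the reactant end of the path and C5-Cl7 measuring 2.38 Å in the transition state. The forecast of 2.40 Å for C5-Cl7 is 0.02 Å longer than the calculated value.

B: And the bond that forms?

A: The computed geometries give N4-C5 measuring 1.53 Å in the path's last minimum and N4-C5 measuring 1.99 Å at the transition state. The guess of 2.02 Å for N4-C5 is 0.03 Å longer than the calculated value. The potential approximates ωB97M-V/def2-TZVPD.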